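`COC(OC)/[CH:8]=[CH:7]/[CH2:5][O:2][C:3](C)=[NH:4]`

Notes to self on this step. C8 carries the dimethoxymethyl group and is double-bonded to C7. C5 is a methylene between C7 and O2. C3 carries a methyl group, a single bond to O2 and a double bond to N4. The step as drawn: `COC(OC)/[CH:8]=[CH:7]/[CH2:5][O:2][C:3](C)=[NH:4]>>COC(OC)[C@@H:8]([CH:7]=[CH2:5])[NH:4][C:3](C)=[O:2]`. As drawn, from left to right, this step is a [3,3]-sigmatropic rearrangement of an allylic imidate to an amide (the Overman type). N4-C8 forms and O2-C5 breaks. C3-O2 rises to a double bond and N4-C3 drops to a single bond. C5-C7 rises to a double bond and C7-C8 drops to a single bond. The reacting atoms form a ring of six atoms at the transition state, a chair.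

How high should the climb be from the structures alone? The forecaster reasoned that bond making and bond breaking would be only loosely coupled. It reasoned that the imidate nitrogen would be a poor nucleophile, since a plain methyl group on C3 would give no activation. The acetal group on C8 should do little to help positive character there. And the energy of the whole step? The forecaster reasoned that the amide would be much more stabilized than the imidate. It reasoned that the terminal alkene and the acetal group next to the amide nitrogen would give some of that back. The forecaster expected a clearly downhill reaction.

Now for real values. Unless something else is named, barriers are counted from the reactant at its lowest located minimum and given in electronic energy, in the gas phase, at ωB97M-V/def2-TZVP//B3LYP-D3(BJ)/def2-SVP. Start with the bare saddle point: the calculation gives a barrier that comes to 39.2 kcal/mol in electronic energy above the reactant at its lowest located minimum at ωB97M-V/def2-TZVP//B3LYP-D3(BJ)/def2-SVP in the gas phase. As for the climb itself, the blind forecast of 32.0 kcal/mol for the barrier in electronic energy above the reactant at its lowest located minimum at ωB97M-V/def2-TZVP//B3LYP-D3(BJ)/def2-SVP in the gas phase was 7.2 kcal/mol too low.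

Now walk through the kinds of energy. Zero-point energy comes in with a barrier that comes to 38.1 kcal/mol in electronic energy with zero-point energy above the reactant at its lowest located minimum at ωB97M-V/def2-TZVP//B3LYP-D3(BJ)/def2-SVP in the gas phase. Enthalpy comes next, with a barrier that comes to 37.7 kcal/mol in enthalpy above the reactant at its lowest located minimum at ωB97M-V/def2-TZVP//B3LYP-D3(BJ)/def2-SVP in the gas phase. Free energy brings a barrier that comes to 39.4 kcal/mol in free energy (harmonic, 1 atm) above the reactant at its lowest located minimum at ωB97M-V/def2-TZVP//B3LYP-D3(BJ)/def2-SVP in the gas phase. Treating the low modes differently brings a barrier that comes to 38.9 kcal/mol in free energy (low modes after Grimme, 1 atm) above the reactant at its lowest located minimum at ωB97M-V/def2-TZVP//B3LYP-D3(BJ)/def2-SVP in the gas phase.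

The standard state of a free energy is the reference at which species are counted: a fixed pressure for a gas, a fixed concentration for a dissolved species. The molar choice shows a barrier that comes to 39.4 kcal/mol in free energy (harmonic, 1 M) above the reactant at its lowest located minimum at ωB97M-V/def2-TZVP//B3LYP-D3(BJ)/def2-SVP in the gas phase. With the low modes treated as before, it shows a barrier that comes to 38.9 kcal/mol in free energy (low modes after Grimme, 1 M) above the reactant at its lowest located minimum at ωB97M-V/def2-TZVP//B3LYP-D3(BJ)/def2-SVP in the gas phase.

Where does the count start? The path has its own minimum at the reactant end, and that zero is worth a separate note. Counting from there, the step has a barrier that comes to 39.0 kcal/mol in electronic energy above the minimum at the reactant end of the path at ωB97M-V/def2-TZVP//B3LYP-D3(BJ)/def2-SVP in the gas phase.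

Where does the step lead? The path ends with a -16.6 kcal/mol reaction energy in electronic energy between the minima at the two ends of the path at ωB97M-V/def2-TZVP//B3LYP-D3(BJ)/def2-SVP in the gas phase. The same path shows a -18.9 kcal/mol reaction energy in electronic energy between the minima at the two ends of the path at B3LYP-D3(BJ)/def2-SVP in the gas phase. The step has a -19.2 kcal/mol reaction energy in electronic energy between the reactant and the product, each at its lowest located minimum at ωB97M-V/def2-TZVP//B3LYP-D3(BJ)/def2-SVP in the gas phase. The blind forecast of -16.0 kcal/mol for the reaction energy in electronic energy between the reactant and the product, each at its lowest located minimum at ωB97M-V/def2-TZVP//B3LYP-D3(BJ)/def2-SVP in the gas phase was 3.2 kcal/mol too high.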